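`CC(=O)/[CH:6]=[N+:4](\C)[CH2-:7].N#CC[CH:1]=[CH2:8]>>CC(=O)[C@H:6]1[N:4](C)[CH2:7][CH2:8][C@@H:1]1CC#N`

`CC(=O)/[CH:6]=[N+:4](\C)[CH2-:7].FC(F)(F)[CH:1]=[CH2:8]>>CC(=O)[C@H:6]1[N:4](C)[CH2:7][CH2:8][C@@H:1]1C(F)(F)F`

The pair shown is made of two reactions of a single class: each time, from left to right as drawn, a 1,3-dipolar cycloaddition of an azomethine ylide to an alkene.

The single change between the two structures is the group on C1: a cyanomethyl group in the cyanomethyl member, a trifluoromethyl group in the trifluoromethyl member. On the left-hand side of each reaction stand two separate molecules. One of them is the same azomethine ylide in both members, with the chain C6, N4, C7: C6 is doubly bonded to N4, N4 carries a formal positive charge, and C7 is a methylene end with a formal negative charge. The other is an alkene with the double bond C1-C8, where C8 is a methylene end. On the right-hand side stands one uncharged molecule, with a five-membered ring that runs N4, C7, C8, C1, C6. This molecule has two bonds that the left-hand side has not: C6-C1 and C7-C8. C1-C8 drops to a single bond. The link from C6 to N4 is a single bond on the right-hand side, and the formal charges on N4 and C7 are gone. Neither reaction as drawn separates any two bonded atoms. The changed group stands directly on C1, an atom whose bonds change, on both sides: on an alkene carbon at the left, on a ring carbon at the right. The cyanomethyl group is attached through its methylene carbon, the trifluoromethyl group through its own carbon.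

Structures are not part of the comparison: reactants and products are those optimised at B3LYP-D3(BJ)/def2-SVP for both levels; neither the kind of energy nor the medium changes: each number is an electronic reaction energy in the gas phase; either member's reaction energy is a difference between the separate, relaxed molecules of the two sides: right-hand side less left-hand side; lower means more negative or less positive, and a lower member is named only where the two differ by more than 1.0 kcal/mol.

The cyanomethyl member's reaction energy at B3LYP-D3(BJ)/def2-SVP amounts to -55.9 kcal/mol, the trifluoromethyl member's to -57.1 kcal/mol: a difference of 1.2 kcal/mol, and the trifluoromethyl member lies lower.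

The cyanomethyl member has a reaction energy of -49.4 kcal/mol at B3LYP-D3(BJ)/def2-TZVP, the trifluoromethyl member one of -48.6 kcal/mol, 0.8 kcal/mol from each other: no lower member is named.

On paper, the trifluoromethyl member's reaction forwards and the cyanomethyl member's backwards add up to an exchange, whose energy is the trifluoromethyl member's reaction energy less the cyanomethyl member's.

The cyanomethyl member's reaction energy shifts by +6.5 kcal/mol between B3LYP-D3(BJ)/def2-SVP and B3LYP-D3(BJ)/def2-TZVP; the trifluoromethyl member's shifts by +8.5 kcal/mol; the difference reads -1.2 kcal/mol at B3LYP-D3(BJ)/def2-SVP and +0.8 kcal/mol at B3LYP-D3(BJ)/def2-TZVP and so changes by 2.0 kcal/mol.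

From 487 reactions of this class 603 pairs were formed and counted: the median sizes are 6.9 kcal/mol for the shift of a reaction energy and 0.5 kcal/mol for the change of a difference; in eight pairs out of ten the change stays at 1.1 kcal/mol or less; a lower member is named at B3LYP-D3(BJ)/def2-SVP in 488 pairs; at B3LYP-D3(BJ)/def2-TZVP that member stays lower in 441, gives way in none, and the call is too close in 47; this pair is one of the pairs counted for the class.

If a further pair from the class is to be judged, no correction is applied: the difference at B3LYP-D3(BJ)/def2-SVP is taken over at B3LYP-D3(BJ)/def2-TZVP, and eight times out of ten that misses by 1.1 kcal/mol or less; of the 488 ranked pairs the ranking survives in 441; for a single reaction energy the median shift is 6.9 kcal/mol: at least twice a difference's 0.5 kcal/mol; the counts compare one setting with the other and give no verdict on either level.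

For this pair the rule is off by 2.0 kcal/mol, a miss outside the 1.1 kcal/mol that covers eight pairs in ten; the trifluoromethyl member lies lower at B3LYP-D3(BJ)/def2-SVP, while at B3LYP-D3(BJ)/def2-TZVP no lower member can be named.

How often such an estimate holds was counted on some computed cases of the class; for further cases it may hold less often.

The reaction energies are better taken from ωB97M-V/def2-TZVP, which on the same geometries gives -63.1 kcal/mol for the cyanomethyl member and -63.2 kcal/mol for the trifluoromethyl member.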